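`N#[C:6][C@H:3](N)[C:9](N)=[O:4]`

As drawn, the two reactants carry the same three groups on the saturated carbon C3: a hydrogen, the cyano group through C6, and the primary amide through C9, whose carbonyl oxygen is O4. The fourth group on C3 is an amino group in `N#C[C@H](N)C(N)=O` and a methyl group in `C[C@@H](C#N)C(N)=O`. The varied group thus sits directly on a reacting atom, the one that gives up the cyano carbon. For the amino member the reaction is `N#[C:6][C@H:3](N)[C:9](N)=[O:4]>>N#[C:6][O:4]/[C:9](N)=[CH:3]/N`, and the methyl member, `C[C@@H:3]([C:6]#N)[C:9](N)=[O:4]>>C/[CH:3]=[C:9](\N)[O:4][C:6]#N`, has the same four labelled atoms. C3-C6 breaks and C6-O4 forms. C3-C9 rises to a double bond, and C9-O4 drops to a single bond. The four reacting atoms C3, C6, O4 and C9 form a ring of four at the transition state, and the product side is one molecule, `N#CO/C(N)=C/N` or `C/C=C(\N)OC#N`.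

A forecaster who saw only the structures reasoned that the departing cyano group would take the bonding electron pair with it and leave C3 short of electrons at the transition state. It reasoned that an amino lone pair on C3 could feed that deficit directly, while a methyl group was expected to offer only weak help. The amino group was also expected to conjugate with the new double bond of the product, which should pull the transition state down further. Against this, the forecaster thought that the amino reactant would itself be somewhat stabilised through its neighbouring cyano group, which should eat into the advantage. The space demands of the two groups were expected to decide nothing.

On conventions: energies are given in electronic energy at B3LYP-D3/TZVP in the gas phase, unless something else is named, and a barrier is counted from the reactant as the data set optimised it on its own. The energies are the RGD1 data set's own, at B3LYP-D3/TZVP; the set assigned each saddle point to its reaction with a trained classifier and reports no path followed from any of them at a DFT level; bond orders and charges are ours, at B3LYP-D3(BJ)/def2-SVP on the data set's geometries. On which member has the advantage: the blind forecast that the amino member would have the lower barrier holds: the barrier in electronic energy at B3LYP-D3/TZVP in the gas phase (above the reactant as the data set optimised it on its own) for the amino member, 79.0 kcal/mol, is lower than that for the methyl member, 85.1 kcal/mol. The calculation gives the difference directly: the barrier in electronic energy at B3LYP-D3/TZVP in the gas phase (above the reactant as the data set optimised it on its own) of the amino member lies 6.1 kcal/mol below that of the methyl member. On the size of the gap: the blind forecast of 5.0 kcal/mol for the gap by which the amino member would lie below the other, both barriers taken in electronic energy at B3LYP-D3/TZVP in the gas phase (above the reactant as the data set optimised it on its own), came out 1.1 kcal/mol too small, which counts as a hit.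

The group stands on C3. The bond to ask about next is C3-C6. For it the calculation gives a C3-C6 distance of 1.97 Å at the transition state of the amino member and a C3-C6 distance of 1.94 Å at the transition state of the methyl member. For what follows, by bond order is meant the Wiberg bond order in the IAO basis, at B3LYP-D3(BJ)/def2-SVP on the data set's geometries. Across the forming and the breaking bond, the two members are about the same in the C6-O4 distance, the share of its change in bond order that C6-O4 has made and the share of its change in bond order that C3-C6 has made, all at the transition state. On the position of the saddle point, the transition state is late in both members. Between reactant and product, the reaction energy in electronic energy at B3LYP-D3/TZVP in the gas phase (between the molecules of the two sides, each as the data set optimised it on its own) for the methyl member, 44.5 kcal/mol, is higher than that for the amino member, 37.5 kcal/mol.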